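`C[N+:4](=[CH2:5])[N-:3]C(=O)c1ccccc1.CO[C:7]#[CH:2]>>CO[C:7]1=[CH:2][CH2:5][N:4](C)[N:3]1C(=O)c1ccccc1`

`C[N+:4](=[CH2:5])[N-:3]C(=O)c1ccccc1.C[C:7]#[CH:2]>>C[N:4]1[CH2:5][CH:2]=[C:7](C)[N:3]1C(=O)c1ccccc1`

Each of the two reactions drawn here, read from left to right, is a 1,3-dipolar cycloaddition of an azomethine imine to an alkyne.

The methoxy member and the methyl member start from one and the same azomethine imine. Its reacting atoms run from the methylene carbon C5 through N4 to N3. N4 carries a methyl group and a formal positive charge and is doubly bonded to C5; N3 carries a formal negative charge and a benzoyl group, attached through its carbonyl carbon. The other molecule in each member is a terminal alkyne: C2 bears a hydrogen atom, and C7 bears the substituent. In both reactions two bonds form, C5-C2 and N3-C7, and the drawing shows none that breaks outright. C5-N4 drops to a single bond, and C2-C7, drawn triple in the alkyne, is drawn double in the product, where N3 and N4 carry no formal charge. The group on C7 is what differs: a methoxy group, attached through its oxygen atom, in the methoxy member, and a methyl group in the methyl member. It sits directly on C7, an atom that gains a bond, and is itself no part of the forming ring. Each product is a five-membered ring holding two neighbouring nitrogen atoms and one carbon-carbon double bond. In that ring N4 retains its methyl group, N3 its benzoyl group, and C7, bonded to N3, its methoxy or methyl group, while C5 stands as a ring methylene between N4 and C2.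

The numbers compared are electronic energies in the gas phase; both members' barriers are counted from the separated molecules; two barriers that lie 1.0 kcal/mol or less apart count as too close to call; no structure is optimised anew for either level: the geometries are those of B3LYP-D3(BJ)/def2-SVP.

The methoxy member comes to a barrier of 3.4 kcal/mol at B3LYP-D3(BJ)/def2-SVP, the methyl member to one of 8.3 kcal/mol: the methoxy member has the lower barrier, by 4.9 kcal/mol.

At B3LYP-D3(BJ)/def2-TZVP one finds a barrier of 6.6 kcal/mol for the methoxy member and of 11.4 kcal/mol for the methyl member: the two lie 4.8 kcal/mol apart, and the methoxy member has the lower barrier.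

The change from B3LYP-D3(BJ)/def2-SVP to B3LYP-D3(BJ)/def2-TZVP moves the methoxy member's barrier by +3.2 kcal/mol and the methyl member's by +3.1 kcal/mol; with its sign, as the methyl member's barrier less the methoxy member's, the gap reads +4.9 kcal/mol and then +4.8 kcal/mol: a move of 0.1 kcal/mol.

Over 99 counted pairs, made of 121 reactions of this class, the same change of level moves a barrier by 3.6 kcal/mol in the median and a pair's gap by 0.2 kcal/mol, sizes without sign; eight of ten gaps move by 0.7 kcal/mol or less; of the 71 pairs whose gap is called at B3LYP-D3(BJ)/def2-SVP, the order at B3LYP-D3(BJ)/def2-TZVP is the same in 65, the reverse in 1 and too close to call in 5; this pair is one of those counted.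

Turning to a further pair of the class, the gap at B3LYP-D3(BJ)/def2-TZVP is estimated as the gap at B3LYP-D3(BJ)/def2-SVP, plus or minus 0.7 kcal/mol in eight cases of ten; against a gap's 0.2 kcal/mol, a barrier's own median move is 3.6 kcal/mol: twice as much or more; these numbers are on the change of level alone, not on how true either level is.

This pair's gap moves by 0.1 kcal/mol, within the allowance of 0.7 kcal/mol; and the order stands: the lower barrier is the methoxy member's at B3LYP-D3(BJ)/def2-SVP and at B3LYP-D3(BJ)/def2-TZVP.

How often such an estimate holds was counted on some computed cases of the class; for further cases it may hold less often.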